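Student: How high is the barrier for this fragmentation, and how close did a forecast made from the structures alone come?

Begin with what the forecaster could see. It had the drawn structures, the list of bonds that change, the level and the medium. It had no energy, no length and no bond order from the calculation.

The reactant is `NC(N)=C(N)C(=O)O`, with labels `N[C:8]([C:1](=O)O)=[C:6](N)[NH2:3]`. The carboxyl carbon C1 is bonded to C8, and C8 is joined by a double bond to C6, which bears the amino nitrogen N3. The products are `[NH2:3][C:1](=O)O` and `N[C:8]#[C:6]N`. To get there, C1-N3 forms, C1-C8 breaks and C6-N3 breaks. The reacting atoms C1, C8, C6 and N3 make a ring of four atoms at the transition state.

The forecaster reasoned that a shift through four centres would be costly, with poor overlap forced by the ring. It reasoned that the carboxyl carbon would have to pass between two atoms only two bonds apart, and that the carbon skeleton would have to bend toward linearity against its substituents. The forecaster thought that the amino groups would stabilise the reactant, and that the alkyne product would be a high-energy species. From this it expected a very high barrier. The forecaster argued that the transition state should look like the products, with both breaking bonds stretched. It expected C1-C8 to be stretched past its normal length. It expected C6-N3 to be the less advanced of the two breaking bonds, since the forecaster thought that the nitrogen would still feel conjugation with the developing alkyne.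

Now the geometry. The starting minimum has C1-C8 at 1.44 Å at the reactant end of the path and C6-N3 at 1.37 Å. The calculation gives, at the saddle point, 1.52 Å for C1-N3 and 1.58 Å for C1-C8 and 2.18 Å for C6-N3 at the transition state. A word on conventions is needed here: charges are IAO charges and bond orders are Wiberg bond orders in the IAO basis. On the two breaking bonds, the bond order of C6-N3 at the transition state, 0.29, is smaller than that of C1-C8, 0.78. In terms of progress, C1-C8 has made 31% of its change in bond order at the transition state, while C6-N3 has made 76% of its change in bond order. So the forecaster's guess that C6-N3 would be the less advanced of the two breaking bonds does not hold. The new bond can be followed the same way: C1-N3 has made 70% of its change in bond order. For the whole ring, on average the three forming and breaking bonds stand at 59% of their change in bond order. The motion across the saddle point belongs to a single imaginary frequency of 292i cm-1, and of the stretching of the three forming and breaking bonds in the imaginary mode, C6-N3 makes up 94%.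

Then the energies, with their convention: unless something else is named, an energy here is an electronic energy at B3LYP-D3(BJ)/def2-SVP in the gas phase, and a barrier is counted from the minimum at the reactant end of the path. The calculation gives a barrier of 83.4 kcal/mol in electronic energy above the minimum at the reactant end of the path at B3LYP-D3(BJ)/def2-SVP in the gas phase. The two ends of the path are separated by a reaction energy of 43.4 kcal/mol in electronic energy between the minima at the two ends of the path at B3LYP-D3(BJ)/def2-SVP in the gas phase. Two further functionals were tried, and on this one geometry the barrier in electronic energy above the minimum at the reactant end of the path in the gas phase comes to 84.5 kcal/mol at M06-2X/def2-TZVP, 81.8 kcal/mol at ωB97M-V/def2-TZVP and 83.4 kcal/mol at B3LYP-D3(BJ)/def2-SVP.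

That leaves the verdicts, one guess at a time. On the height of the climb, the blind forecast of 62.0 kcal/mol for the barrier in electronic energy above the minimum at the reactant end of the path at B3LYP-D3(BJ)/def2-SVP in the gas phase came out 21.4 kcal/mol too low. On the bond from the carboxyl carbon to the skeleton, the blind forecast of 2.15 Å for C1-C8 at the transition state came out 0.57 Å too long. On the bond that releases the nitrogen, the forecast of 1.95 Å for C6-N3 came out 0.23 Å too short. On the place of the saddle point along the path, the blind forecast that the transition state would be late does not hold: this is a central transition state.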